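A: Read the groups off the drawing of `C[CH:5]([NH:3][OH:6])[CH2:4]O`. C5 bears a methyl group, a hydrogen, the nitrogen N3 and the carbon C4. C4 is a methylene carbon with a hydroxyl group of its own. N3 bears a hydrogen and the hydroxyl oxygen O6.

B: And the product?

A: In `C[CH:5]([OH:6])[NH:3][CH2:4]O` the bond between C5 and N3 is kept. O6 now sits on C5, and C4 sits on N3, with its hydroxyl group unchanged.

B: Then four bonds change. Name them.

A: C5-C4 breaks and N3-O6 breaks. C4-N3 forms and C5-O6 forms. The four reacting atoms make a ring of four at the transition state.

B: What would one say from the drawing alone, with no number at hand?

A: A forecaster who saw only the structures reasoned that two groups swap places over the kept carbon-nitrogen bond. It reasoned that such a four-centre exchange is awkward for the orbitals, so the barrier should be large.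

B: Did it see anything to soften that?

A: The forecaster thought the hydroxyl group on C4 and the methyl group on C5 would stabilise positive charge on those carbons. It reasoned that the product trades a weak nitrogen-oxygen bond for a strong carbon-oxygen bond, so the barrier should be pulled down somewhat.

B: And between the two breaking bonds?

A: The forecaster judged the nitrogen-oxygen bond weak and polar and expected it to loosen easily, with help from the lone pair on nitrogen. The carbon-carbon bond was thought to be stronger, so it should be the less advanced of the two. Both bonds were expected to be clearly stretched at the saddle point.

B: Now the geometry. How long are the four contacts?

A: The calculation gives 2.17 Å for C5-C4 and 2.12 Å for N3-O6 and 2.10 Å for C4-N3 and 2.25 Å for C5-O6 at the transition state.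

B: How do the two stretched bonds compare with what was said beforehand?

A: On the carbon-carbon bond: the forecast of 2.05 Å for C5-C4 came out 0.12 Å too short, which counts as a hit. On the nitrogen-oxygen bond: the forecast of 1.95 Å for N3-O6 came out 0.17 Å too short.

B: Lengths of different bond types are hard to set side by side. What do you use for how far each has come?

A: Bond orders; by bond order is meant the Wiberg bond order in the IAO basis, by charge the IAO charge, at B3LYP-D3(BJ)/def2-SVP on the data set's geometries. For the two breaking bonds, C5-C4 stands at 71% of its change in bond order at the transition state, and N3-O6 stands at 70% of its change in bond order.

B: Which of them is further, then?

A: On these two bonds: the blind forecast that N3-O6 would be further along than C5-C4 at the transition state does not hold: C5-C4 and N3-O6 are about equally far along at the transition state.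

B: And the forming bonds?

A: The calculation gives that C4-N3 stands at 29% of its change in bond order at the transition state, and C5-O6 stands at 18% of its change in bond order. Set against the breaking bonds, at the transition state, C4-N3 is less advanced than C5-C4, and at the transition state, N3-O6 is further along than C5-O6.

B: What is left to bind O6 at that point, and what charge does it carry?

A: The calculation finds N3-O6 with a bond order of 0.33 at the transition state and C5-O6 with a bond order of 0.19. The charges it gives are -0.78 e on O6 and 0.16 e on C5.

B: Where does the saddle point stand between the two sides as a whole?

A: Over the ring, the four forming and breaking bonds have made 47% of their change in bond order on average, and the saddle point is central.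

B: Then the energies. State the convention.

A: Here energies are given in electronic energy at B3LYP-D3/TZVP in the gas phase, unless something else is named, and a barrier is counted from the reactant as the data set optimised it on its own. The saddle point and the energies, at B3LYP-D3/TZVP, come from the RGD1 data set, which assigned the saddle point to this reaction with a trained classifier and reports no path followed from it at a DFT level; ours, on the data set's geometries, are the bond orders and charges, at B3LYP-D3(BJ)/def2-SVP. The data set lists this step in the opposite direction: the side told here as the reactant is the one that it lists as the product, and the barrier told here is counted from the data set's own energies of the saddle point and of that side.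

B: How high is the barrier?

A: The calculation gives a barrier of 74.9 kcal/mol in electronic energy at B3LYP-D3/TZVP in the gas phase (above the reactant as the data set optimised it on its own).

B: And against the number given beforehand?

A: On the barrier: the blind forecast of 56.0 kcal/mol for the barrier in electronic energy at B3LYP-D3/TZVP in the gas phase (above the reactant as the data set optimised it on its own) came out 18.9 kcal/mol too low.

B: How do the two sides compare?

A: The calculation gives a -29.2 kcal/mol reaction energy in electronic energy at B3LYP-D3/TZVP in the gas phase (between the molecules of the two sides, each as the data set optimised it on its own).

B: And the way back?

A: For the back reaction the calculation gives a 104.2 kcal/mol reverse barrier in electronic energy at B3LYP-D3/TZVP in the gas phase (above the product as the data set optimised it on its own).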